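`C[C:2](=[CH2:6])[C-:3](c1ccccc1)[N+:7](C)=[CH2:8]`

C3 carries a phenyl group and a formal negative charge, and it stands between C2 and N7. C2 bears a methyl group and is double-bonded to the methylene end C6. N7 bears a methyl group and a formal positive charge, and it is double-bonded to the methylene end C8. The step as drawn is `C[C:2](=[CH2:6])[C-:3](c1ccccc1)[N+:7](C)=[CH2:8]>>C[C:2]1=[C:3](c2ccccc2)[N:7](C)[CH2:8][CH2:6]1`. As drawn, from left to right, this step is a 1,5-electrocyclisation of a C-vinyl azomethine ylide. The two methylene ends meet: the new bond C8-C6 forms. In the drawing, C3-C2 rises to a double bond, N7-C8 drops to a single bond and C2-C6 drops to a single bond. The product holds a five-membered ring.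

How high is the barrier of this step? From which point is it counted, and how far does the number move with the level of theory and with the medium? Unless something else is named, an energy here is an electronic energy at ωB97M-V/def2-TZVP on geometries from B3LYP-D3(BJ)/def2-SVP in the gas phase and a barrier is counted from the reactant at its lowest located minimum. For this step the calculation finds a 9.5 kcal/mol barrier in electronic energy above the reactant at its lowest located minimum at ωB97M-V/def2-TZVP//B3LYP-D3(BJ)/def2-SVP in the gas phase.

The path itself begins at a minimum of its own, and for the same saddle point that start yields an 8.4 kcal/mol barrier in electronic energy above the minimum at the reactant end of the path at ωB97M-V/def2-TZVP//B3LYP-D3(BJ)/def2-SVP in the gas phase.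

The level of theory is the next thing to vary. Level after level on the same structures (the saddle point and the minima on both sides, from B3LYP-D3(BJ)/def2-SVP), the barrier in electronic energy above the reactant at its lowest located minimum in the gas phase reads 10.6 kcal/mol at B3LYP-D3(BJ)/def2-SVP, 11.3 kcal/mol at B3LYP-D3(BJ)/def2-TZVP, 10.7 kcal/mol at M06-2X/6-31G(d), 10.4 kcal/mol at ωB97X-D/def2-TZVP and 9.5 kcal/mol at ωB97M-V/def2-TZVP. Set against the level of the geometries, in electronic energy in the gas phase, the change from B3LYP-D3(BJ)/def2-SVP to B3LYP-D3(BJ)/def2-TZVP//B3LYP-D3(BJ)/def2-SVP moves the barrier, counted from the reactant at its lowest located minimum, by 0.7 kcal/mol: the two values count as about the same. Likewise, in electronic energy in the gas phase, the change from B3LYP-D3(BJ)/def2-SVP to M06-2X/6-31G(d)//B3LYP-D3(BJ)/def2-SVP moves the barrier, counted from the reactant at its lowest located minimum, by 0.1 kcal/mol: the two values count as about the same. Again, in electronic energy in the gas phase, the change from B3LYP-D3(BJ)/def2-SVP to ωB97X-D/def2-TZVP//B3LYP-D3(BJ)/def2-SVP moves the barrier, counted from the reactant at its lowest located minimum, by 0.2 kcal/mol: the two values count as about the same.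

The medium comes last, with two continuum models for each of two solvents. The barrier, counted from the reactant at its lowest located minimum, moves by 0.2 kcal/mol on the way from the gas phase into a conductor-like polarizable continuum model of acetonitrile, at B3LYP-D3(BJ)/def2-SVP, in electronic energy: the two values count as about the same; the barrier, counted from the reactant at its lowest located minimum, moves by 0.5 kcal/mol on the way from the gas phase into the SMD (solvation model based on density) continuum model of acetonitrile, at B3LYP-D3(BJ)/def2-SVP, in electronic energy: the two values count as about the same. In the other solvent, the barrier, counted from the reactant at its lowest located minimum, moves by 0.1 kcal/mol on the way from the gas phase into a conductor-like polarizable continuum model of toluene, at B3LYP-D3(BJ)/def2-SVP, in electronic energy: the two values count as about the same; the barrier, counted from the reactant at its lowest located minimum, moves by 0.3 kcal/mol on the way from the gas phase into the SMD (solvation model based on density) continuum model of toluene, at B3LYP-D3(BJ)/def2-SVP, in electronic energy: the two values count as about the same.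

Where does the step lead? The step shows a reaction energy of -46.3 kcal/mol in electronic energy between the minima at the two ends of the path at B3LYP-D3(BJ)/def2-SVP in the gas phase. It has a reaction energy of -52.2 kcal/mol in electronic energy between the minima at the two ends of the path at ωB97M-V/def2-TZVP//B3LYP-D3(BJ)/def2-SVP in the gas phase.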